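`FC(F)[C:8]#[N+:4][S-:1].FC(F)(F)Oc1ccc([C:9]#[N:7])cc1`

You start from the reacting carbons: C8 carries a difluoromethyl group, with two fluorines and one hydrogen on its carbon, and C9 carries a benzene ring, with a trifluoromethoxy group para to the point where C9 is attached: `FC(F)[C:8]#[N+:4][S-:1].FC(F)(F)Oc1ccc([C:9]#[N:7])cc1>>FC(F)[c:8]1[n:4][s:1][c:9](-c2ccc(OC(F)(F)F)cc2)[n:7]1`. As drawn, from left to right, this step is a 1,3-dipolar cycloaddition of a nitrile sulfide to a nitrile.

What are the two molecules on the left? One is the nitrile sulfide `FC(F)[C:8]#[N+:4][S-:1]`, a chain of C8, N4 and S1. A triple bond joins C8 to N4, and a single bond joins N4 to S1. The drawing puts a formal plus charge on N4 and a formal minus charge on S1. The other is the nitrile `[N:7]#[C:9]c1ccc(OC(F)(F)F)cc1`, uncharged as drawn. In it, C9 and N7 share a triple bond, and N7 is a terminal atom with no further substituent.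

And the right side? You have one neutral molecule, the thiadiazole `FC(F)c1nsc(-c2ccc(OC(F)(F)F)cc2)n1`. Its ring has five members: two carbons, two nitrogens and one sulfur.

Which bonds are new? C8-N7 forms, S1-C9 forms, and these two new bonds close the ring. Which bonds are gone? None breaks as drawn. C8-N4 and N7-C9 are triple on the left, and in a drawing with localised bonds each is a double bond in the product. The formal charges on N4 and S1 are gone too.

Reaction energies are differences between the separate, relaxed molecules of the two sides; the two levels differ in how the energy is computed, not in the structures: the geometries are those of B3LYP-D3(BJ)/def2-SVP; electronic energies in the gas phase are used throughout. At M06-2X/def2-TZVP this step's reaction energy is -60.7 kcal/mol; at ωB97M-V/def2-TZVP it is -65.6 kcal/mol: a shift of -4.9 kcal/mol. Over 61 counted steps of this class, the median shift is -5.0 kcal/mol and eight of ten fall between -5.6 kcal/mol and -4.2 kcal/mol; among those counted, this step lies inside that span. For a further step in this class, take 5.0 kcal/mol off its reaction energy at M06-2X/def2-TZVP to estimate the one at ωB97M-V/def2-TZVP, with a margin of 0.8 kcal/mol, as far as that span reaches from the median; what the margin covers is the shift's spread among the counted steps, not the error of either level. Applied to this step, the rule turns -60.7 kcal/mol into -65.7 kcal/mol (less 5.0 kcal/mol); the calculation at ωB97M-V/def2-TZVP has -65.6 kcal/mol, 0.1 kcal/mol away, inside the margin.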